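`C[Se@:8](=[O:3])[C@:5](C)(Cc1cccnc1)[CH3:1]`
`C[Se@:8](=[O:3])[C:5](C)(C)[CH2:10]c1cccnc1`

Exam question: how do the two elimination paths open to `C[Se@](=O)C(C)(C)Cc1cccnc1` compare, and what barrier does each have?

As drawn, selenium Se8 carries a methyl group, the oxygen O3 and the carbon C5. C5 has no hydrogen of its own: it bears two methyl groups and a methylene group, and that methylene carbon is joined to a pyridine ring. The hydrogens on the neighbours of C5 are of two kinds: those of the methyl groups, such as H1 on C1, and those of the methylene group, such as H10 on C10. In each path one of these hydrogens moves to O3 and C5-Se8 breaks.

The methyl hydrogen path is drawn as `C[Se@:8](=[O:3])[C@:5](C)(Cc1cccnc1)[CH3:1]>>C[Se:8][OH:3].C[C:5](Cc1cccnc1)=[CH2:1]`. Here H1-O3 forms, H1-C1 breaks, O3-Se8 drops to a single bond and C1-C5 rises to a double bond. The alkene that results is `C=C(C)Cc1cccnc1`, beside `C[Se]O`. The methylene hydrogen path is drawn as `C[Se@:8](=[O:3])[C:5](C)(C)[CH2:10]c1cccnc1>>C[Se:8][OH:3].C[C:5](C)=[CH:10]c1cccnc1`. Here H10-O3 forms, H10-C10 breaks, O3-Se8 drops to a single bond and C10-C5 rises to a double bond. Its alkene is `CC(C)=Cc1cccnc1`, with the pyridine ring on a carbon of the new double bond, and the selenium product is again `C[Se]O`.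

From the structures one would expect two effects to point the same way. The forecaster reasoned that the carbon losing the hydrogen would take on a share of negative charge. It reasoned that a hydrogen next to an electron-poor pyridine ring should come away with less effort than one on a plain methyl group, since the ring would spread that charge. The forecaster argued that the double bond would be partly present at the transition state. The alkene conjugated with the ring should then pass on part of its stabilisation early. The forecaster thought that placing the ring in the cyclic arrangement would cost a little, but that the ring could rotate away. The forecaster expected that the methylene hydrogen path would have the lower barrier by a definite gap.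

Energies are given in electronic energy at ωB97M-V/def2-TZVP//B3LYP-D3(BJ)/def2-SVP in the gas phase and a barrier is counted from the reactant at its lowest located minimum, unless something else is named. The blind forecast that the methylene hydrogen path would have the lower barrier holds: the barrier in electronic energy above the reactant at its lowest located minimum at ωB97M-V/def2-TZVP//B3LYP-D3(BJ)/def2-SVP in the gas phase on the methylene hydrogen path, 26.0 kcal/mol, is lower than that on the methyl hydrogen path, 27.8 kcal/mol. Concerning the size of the gap, the blind forecast of 2.5 kcal/mol for the gap by which the methylene hydrogen path would lie below the other, both barriers taken in electronic energy above the reactant at its lowest located minimum at ωB97M-V/def2-TZVP//B3LYP-D3(BJ)/def2-SVP in the gas phase, came out 0.7 kcal/mol too large, which counts as a hit.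

Next come the transition states. By bond order is meant the Wiberg bond order in the IAO basis, at B3LYP-D3(BJ)/def2-SVP. The transfer of H1 from C1 to O3 comes with H1-O3 at 1.34 Å and H1-C1 at 1.28 Å and C5-Se8 at 2.57 Å at the transition state of the methyl hydrogen path. At the transition state of the methyl hydrogen path, H1-C1 and H1-O3 are about equally far along. The transfer of H10 from C10 to O3 comes with H10-O3 at 1.33 Å and H10-C10 at 1.29 Å and C5-Se8 at 2.58 Å at the transition state of the methylene hydrogen path. H10-C10 and H10-O3 are about equally far along at the transition state of the methylene hydrogen path. Along the reaction coordinate, the transition state is central in both paths.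

Now the verdict on the fork. Put as a single figure, the barrier in electronic energy above the reactant at its lowest located minimum at ωB97M-V/def2-TZVP//B3LYP-D3(BJ)/def2-SVP in the gas phase of the methyl hydrogen path lies 1.8 kcal/mol above that of the methylene hydrogen path. The methylene hydrogen path is favoured over the methyl hydrogen path, of the paths computed. Set next to each other, the two paths are about the same in the C5-Se8 distance, the mean share of their change in bond order that the three forming and breaking bonds have made and the synchronicity, all at the transition state.

On the product side, the reaction energy in electronic energy between the separate, relaxed molecules of the two sides at ωB97M-V/def2-TZVP//B3LYP-D3(BJ)/def2-SVP in the gas phase on the methylene hydrogen path, 2.0 kcal/mol, is lower than that on the methyl hydrogen path, 3.5 kcal/mol. The geometry optimisations carry barriers of their own, and the barrier in electronic energy above the reactant at its lowest located minimum at B3LYP-D3(BJ)/def2-SVP in the gas phase on the methylene hydrogen path, 16.8 kcal/mol, is lower than that on the methyl hydrogen path, 19.6 kcal/mol.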